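How far does the barrier of `[H]/N=C(/C)N[CH2:8][C:3]#[N:2]>>[H]/N=C(/C)N[CH2:8][N+:2]#[C-:3]` shift between two kinds of calculation, and what do I allow for on a next step of its class?

C8-N2 has to form and C8-C3 has to break. The steps classed with this one are steps that start from one molecule, taken from two public data sets and computed anew; they share one pattern of bonds with it: a carbon-nitrogen bond forms and a carbon-carbon bond breaks. For the class it counts which bonds change and which of them share an atom, nothing else in the molecule; no member has more than 10 non-hydrogen atoms.

Now let us read the step off the drawing. The reactant `[H]/N=C(/C)N[CH2:8][C:3]#[N:2]` is an open chain with an amidine at one end and a nitrile at the other. The amidine carbon carries a methyl group, a double bond to an imine nitrogen with its hydrogen, and a single bond to a second nitrogen. That second nitrogen carries one hydrogen and the methylene carbon C8. Both bond changes meet at C8: besides its two hydrogens and that nitrogen, it holds C3 of the cyano group. C3 is bonded to C8 and, by a triple bond, to N2, and N2 is the uncharged terminal atom of the chain, bonded to C3 alone. The product `[H]/N=C(/C)N[CH2:8][N+:2]#[C-:3]` is an isocyanide. Its new bond is C8-N2: C8 now bears N2 in place of C3, N2 carries a formal positive charge, and C3, the new chain end, carries a formal negative charge and is bonded to N2 alone.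

Geometries from B3LYP-D3(BJ)/def2-SVP; on them electronic energies in the gas phase, barriers from the minimum at the reactant end of the path. This step's barrier is 52.2 kcal/mol at B3LYP-D3(BJ)/def2-SVP and 49.6 kcal/mol at ωB97M-V/def2-TZVP: it moves by -2.6 kcal/mol. Over 297 steps of the class, computed alike, that change has a median of -1.9 kcal/mol; its middle eight tenths run from -5.2 kcal/mol to +5.7 kcal/mol: this step lies inside that span. A median move of -1.9 kcal/mol is less than the scatter around it: the allowance counts for more than the median; for a next step computed alike expect the barrier at ωB97M-V/def2-TZVP within 7.6 kcal/mol of its barrier at B3LYP-D3(BJ)/def2-SVP plus the class's median: eight of ten or more of the counted steps lay inside. With nothing added this step's barriers at B3LYP-D3(BJ)/def2-SVP and at ωB97M-V/def2-TZVP lie 2.6 kcal/mol apart; adding the median gives 50.3 kcal/mol and leaves 0.7 kcal/mol: within the allowance. This step is itself among the 297 steps counted.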